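`CC(=O)/[CH:7]=[CH:2]/[CH:1]=[CH:6]/C.C[N:5]=[O:3]>>CC(=O)[C@H:7]1[CH:2]=[CH:1][C@@H:6](C)[O:3][N:5]1C`

`C/[CH:6]=[CH:1]/[CH:2]=[CH:7]/C=O.C[N:5]=[O:3]>>C[C@@H:6]1[CH:1]=[CH:2][C@H:7](C=O)[N:5](C)[O:3]1`

The two reactions drawn here belong to one class: read from left to right, each is a hetero-Diels-Alder reaction of a diene with a heterodienophile.

The same in both reactions is the partner, nitrosomethane, with a methyl group on N5 and a double bond from N5 to O3. Also the same is the four-carbon run of the other molecule: C7 and C2 are joined by a double bond, C2 and C1 by a single bond, C1 and C6 by a double bond, and C6 carries a methyl group. The reaction ties the two ends of that run to the two atoms of the partner: C7-N5 forms and C6-O3 forms. No bond breaks outright. C7-C2, C1-C6 and N5-O3 each drop to a single bond, and C2-C1 rises to a double bond. The one change sits on C7, an atom that gains a new bond to nitrogen. The acetyl member has an acetyl group there, which makes its diene a methyl ketone. The formyl member has a formyl group there, which makes its diene an aldehyde. The carbonyl group of each is drawn unchanged from start to end. Each product is a six-membered ring of O3, N5, C7, C2, C1 and C6. It carries methyl groups on N5 and C6 and the acetyl or formyl group on C7, and C6 and C7 are drawn as stereocentres.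

Electronic energy and the level B3LYP-D3(BJ)/def2-SVP hold for every barrier here; the two barriers have one kind of zero: the separated molecules; a gap is called only where it is larger than 1.0 kcal/mol; no structure is optimised anew in the solvent model: the geometries are the gas-phase ones.

The acetyl member comes to a barrier of 10.3 kcal/mol in the gas phase, the formyl member to one of 11.3 kcal/mol: 1.0 kcal/mol apart, and so too close to call.

In a conductor-like polarizable continuum model of acetonitrile the barrier is 11.6 kcal/mol for the acetyl member and 12.8 kcal/mol for the formyl member; the gap is 1.2 kcal/mol, and the lower barrier is the acetyl member's.

With the change of medium the acetyl member's barrier moves by +1.3 kcal/mol and the formyl member's by +1.5 kcal/mol; the gap between the two, counted as the formyl member's barrier less the acetyl member's, changes from +1.0 kcal/mol to +1.2 kcal/mol, by 0.2 kcal/mol.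

Over 501 counted pairs, made of 513 reactions of this class, a single barrier moves by a median of 0.9 kcal/mol, the gap of a pair by a median of 0.6 kcal/mol, signs left aside; eight of ten gaps keep within 1.3 kcal/mol; 350 of the pairs have a gap that is called in the gas phase: in the conductor-like model of acetonitrile the order is kept in 322 of these, turned round in none and too close to call in 28; this pair is among those counted.

For a further pair of this class, carry the gap over from the gas phase to the conductor-like model of acetonitrile unchanged and allow 1.3 kcal/mol, which covers eight cases of ten; a barrier by itself moves by 0.9 kcal/mol in the median, more than a gap (0.6 kcal/mol) but less than twice as far; what is counted is how the change of medium carries through a pair, not the error of the continuum model.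

Worked on this pair: a move of 0.2 kcal/mol, within the 1.3 kcal/mol that eight of ten keep; too close to call in the gas phase, the pair's order is called in the conductor-like model of acetonitrile: the acetyl member has the lower barrier.

How often such an estimate holds was counted on some computed cases of the class; for further cases it may hold less often.

The members are compared by their exo transition states, and the endo ones are left out. On the same geometries the more reliable ωB97M-V/def2-TZVP gives gas-phase barriers of 18.8 kcal/mol for the acetyl member and 20.0 kcal/mol for the formyl member.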